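The ring of atoms in which the bonds change in `[N-:7]=[N+:6]=[O:3].O=C(Oc1ccccc1)[CH:5]=[CH2:9]>>O=C(Oc1ccccc1)[C@H:5]1[N:7]=[N:6][O:3][CH2:9]1` has five members at the saddle point: O3, N6, N7, C5 and C9, linked round in that order. In the transition state, the ester carbonyl group is s-cis to the reacting C5-C9 double bond.

The step drawn here, read from left to right, is a 1,3-dipolar cycloaddition of nitrous oxide to an alkene.

Take the two molecules in turn. `[N-:7]=[N+:6]=[O:3]` is a chain of three atoms, N7, N6 and O3, with N6 in the middle. As drawn, N6 has a double bond to each neighbour and carries the formal plus charge, N7 carries the formal minus charge, and O3 at the other end is uncharged. The molecule is neutral overall.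

`[CH2:9]=[CH:5]C(=O)Oc1ccccc1` is phenyl acrylate. Its alkene is the pair C5 and C9, joined by a double bond. C9 is a plain methylene end with two hydrogens. C5 carries one hydrogen and the ester group, attached through the carbonyl carbon. That carbon also holds the carbonyl oxygen and the single-bonded ester oxygen, and the ester oxygen links on to a phenyl ring.

Now the changes, pair by pair. O3-C9 forms: the oxygen end of the chain joins the methylene end of the alkene. N7-C5 forms: the nitrogen end of the chain joins the alkene carbon that bears the ester group. Two bonds form and none breaks. O3-N6 drops to a single bond. C9-C5 drops to a single bond. N7-N6 is drawn double on both sides of the arrow. No bond of the ester group or the phenyl ring changes.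

The product `O=C(Oc1ccccc1)[C@@H:5]1[CH2:9][O:3][N:6]=[N:7]1` holds a new ring, C5, N7, N6, O3, C9, and both formal charges are gone. C5 now bears N7, C9, its hydrogen and the ester group, and it is a stereocentre, drawn as one enantiomer. C9 now bears O3 and its two hydrogens.

Counted from the separated molecules; in this class two molecules meet at the saddle point; all at B3LYP-D3(BJ)/def2-SVP, geometries and harmonic frequencies too, as ideal gases at 298.15 K and 1 atm each. The Gibbs free energy of activation is the electronic barrier plus the changes in zero-point energy and thermal enthalpy, plus the entropy term, which is minus the temperature times the change in entropy. This reaction's barrier: 23.3 kcal/mol in electronic energy, 35.1 kcal/mol in free energy; the correction is +11.8 kcal/mol. By itself the entropy term is +11.6 kcal/mol: two molecules that moved freely are one unit at the saddle point, and that motion is now vibration. Four in five of 76 counted reactions of the class show a correction from +11.7 kcal/mol to +12.3 kcal/mol, median +12.0 kcal/mol; here it lies inside that range. For a further reaction of the class: its electronic barrier plus 12.0 kcal/mol, margin 0.3 kcal/mol: enough in at least four of five counted reactions. For this reaction the sum is 35.3 kcal/mol, the computed barrier 35.1 kcal/mol: a gap of 0.2 kcal/mol, inside the margin.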